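The forecaster could see the drawn structures, the list of bonds that change, and the method that was asked for. No energy, length or bond order of the calculation was before it.

What is on the page? Partner A is `O=C1[CH:4]=[CH:5]C(=O)C(Cl)=C1`, which bears C4 and C5, and partner B is `C[C:10](=[O:9])[O:2][OH:8]`, which bears O2, H8, O8, O9 and C10. The whole step reads `O=C1C=C(Cl)C(=O)[CH:5]=[CH:4]1.C[C:10](=[O:9])[O:2][OH:8]>>O=C1C=C(Cl)C(=O)[C@H:5]2[C@@H:4]1[O:8]2.C[C:10]([OH:9])=[O:2]`. O8 is the outer oxygen of the peroxy group and carries H8. In the product O8 bridges C4 and C5 in a three-membered ring, and the former H8 stands on O9 of the acid that leaves.

How high should the barrier be? The forecaster reasoned that O8 attacks as an electrophile. It reasoned that the two ring carbonyl groups and the chlorine would drain the reacting double bond. The barrier was therefore expected to stand well above that of a simple alkyl-substituted alkene.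

What should the saddle point look like? The forecaster thought that the move of the hydrogen would trail the delivery of the oxygen. H8 was expected to be still attached to O8 and only in loose contact with O9. The peroxide bond was expected to be clearly stretched but not yet gone. The forecaster judged that partial hydrogen transfer and partial peroxide cleavage would place the transition state midway, and it guessed central.

Now the energy, with its convention: barriers are counted from the separated molecules; unless something else is named they are given in electronic energy, in the gas phase, at ωB97M-V/def2-TZVP//B3LYP-D3(BJ)/def2-SVP. Several functionals were applied to the same geometries, and the barrier in electronic energy above the separated molecules in the gas phase, always with the saddle point and the minima on both sides as optimised at B3LYP-D3(BJ)/def2-SVP, comes to 17.7 kcal/mol at B3LYP-D3(BJ)/def2-SVP, 32.1 kcal/mol at M06-2X/6-31G(d), 23.1 kcal/mol at PBE0-D3(BJ)/def2-TZVP, 27.9 kcal/mol at ωB97X-D/def2-SVP and 29.7 kcal/mol at ωB97M-V/def2-TZVP. The blind forecast of 26.0 kcal/mol for the barrier in electronic energy above the separated molecules at ωB97M-V/def2-TZVP//B3LYP-D3(BJ)/def2-SVP in the gas phase came out 3.7 kcal/mol too low.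

Where is the hydrogen at the saddle point? The optimised structure has O8-H8 measuring 1.07 Å at the transition state, against O8-H8 measuring 0.99 Å at the reactant end of the path. Toward the carbonyl oxygen it shows H8-O9 measuring 1.43 Å at the transition state. The forecast of 1.80 Å for H8-O9 came out 0.37 Å too long.

How far has the peroxide bond opened? The path sets out with O8-O2 measuring 1.43 Å at the reactant end of the path, and the saddle point has O8-O2 measuring 1.88 Å at the transition state. On this length, the forecast of 1.90 Å for O8-O2 came out 0.02 Å too long, which counts as a hit.

What of the two new bonds to carbon? In the calculation C5-O8 at the transition state, 2.01 Å, is longer than C4-O8, 1.94 Å.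

How far along does all this stand? A word on the measure is needed: bond orders are Wiberg bond orders in the IAO basis and charges are IAO charges, at B3LYP-D3(BJ)/def2-SVP. For the peroxide bond, O8-O2 has made 51% of its change in bond order at the transition state. For the bonds to carbon, C4-O8 has made 42% of its change in bond order and C5-O8 has made 38% of its change in bond order. For the hydrogen, H8-O9 has made 26% of its change in bond order and O8-H8 has made 25% of its change in bond order. Over the whole set, on average the several forming and breaking bonds stand at 36% of their change in bond order. As to the position of the saddle point, the blind forecast that the transition state would be central does not hold: this is an early transition state.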